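The question is what barrier and what reaction energy each level of theory gives for this step on one set of optimised geometries.

The ring of atoms in which the bonds change has five members at the saddle point of `FC(F)(F)[C:1]#[N+:2][O-:4].FC(F)(F)[C:6]1=[CH:5]CCCC1>>FC(F)(F)[C:1]1=[N:2][O:4][C@@H:5]2CCCC[C@:6]12C(F)(F)F`: C1, N2, O4, C5 and C6. The step drawn here, read from left to right, is a 1,3-dipolar cycloaddition of a nitrile oxide to an alkene. On the left, C1 carries a trifluoromethyl group and is drawn with a triple bond to N2, which bears O4. N2 has a positive formal charge and O4 a negative one. The second molecule is a six-membered ring in which C6 carries the other trifluoromethyl group and is joined to C5 by a double bond. Two bonds form, C1-C6 and O4-C5. C6-C5 drops to a single bond, and C1-N2 is drawn double on the right.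

The saddle point and the minima on both sides were optimised at B3LYP-D3(BJ)/def2-SVP, and every other level is a single point on those geometries. What barrier does the level of the optimisation give, and how far does each single point stand from it?

Here, energies are given in electronic energy at B3LYP-D3(BJ)/def2-SVP in the gas phase and a barrier is counted from the separated molecules, unless something else is named. The calculation gives a barrier that comes to 9.3 kcal/mol above the separated molecules, in electronic energy at B3LYP-D3(BJ)/def2-SVP in the gas phase. For the whole step it finds a -47.8 kcal/mol reaction energy between the separate, relaxed molecules of the two sides, in electronic energy at B3LYP-D3(BJ)/def2-SVP in the gas phase.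

The first single point to take up brings a barrier that comes to 15.9 kcal/mol above the separated molecules, in electronic energy at B3LYP/6-31G(d)//B3LYP-D3(BJ)/def2-SVP in the gas phase. The whole step then comes to a -42.4 kcal/mol reaction energy between the separate, relaxed molecules of the two sides, in electronic energy at B3LYP/6-31G(d)//B3LYP-D3(BJ)/def2-SVP in the gas phase. How far does this stand from the level of the optimisation? In electronic energy in the gas phase, the change from B3LYP-D3(BJ)/def2-SVP to B3LYP/6-31G(d)//B3LYP-D3(BJ)/def2-SVP raises the barrier, counted from the separated molecules, by 6.6 kcal/mol.

The second single point keeps the functional of the first and changes the basis set. It yields a barrier that comes to 18.1 kcal/mol above the separated molecules, in electronic energy at B3LYP/def2-SVP//B3LYP-D3(BJ)/def2-SVP in the gas phase. Its value for the whole step is a -38.6 kcal/mol reaction energy between the separate, relaxed molecules of the two sides, in electronic energy at B3LYP/def2-SVP//B3LYP-D3(BJ)/def2-SVP in the gas phase. What is the shift in this case? In electronic energy in the gas phase, the change from B3LYP-D3(BJ)/def2-SVP to B3LYP/def2-SVP//B3LYP-D3(BJ)/def2-SVP raises the barrier, counted from the separated molecules, by 8.8 kcal/mol.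

The third single point brings in a different functional and a different basis set. Here the barrier is a barrier that comes to 14.5 kcal/mol above the separated molecules, in electronic energy at PBE0-D3(BJ)/def2-TZVP//B3LYP-D3(BJ)/def2-SVP in the gas phase. The step as a whole has a -47.6 kcal/mol reaction energy between the separate, relaxed molecules of the two sides, in electronic energy at PBE0-D3(BJ)/def2-TZVP//B3LYP-D3(BJ)/def2-SVP in the gas phase. And the shift? In electronic energy in the gas phase, the change from B3LYP-D3(BJ)/def2-SVP to PBE0-D3(BJ)/def2-TZVP//B3LYP-D3(BJ)/def2-SVP raises the barrier, counted from the separated molecules, by 5.2 kcal/mol.

Two single points remain, and they share one functional and differ in the basis set. The one with the basis set of the optimisation gives a barrier that comes to 13.3 kcal/mol above the separated molecules, in electronic energy at ωB97X-D/def2-SVP//B3LYP-D3(BJ)/def2-SVP in the gas phase. Over the whole step it has a -54.5 kcal/mol reaction energy between the separate, relaxed molecules of the two sides, in electronic energy at ωB97X-D/def2-SVP//B3LYP-D3(BJ)/def2-SVP in the gas phase. What is its shift? In electronic energy in the gas phase, the change from B3LYP-D3(BJ)/def2-SVP to ωB97X-D/def2-SVP//B3LYP-D3(BJ)/def2-SVP raises the barrier, counted from the separated molecules, by 4.0 kcal/mol.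

The other of the pair gives a barrier that comes to 18.3 kcal/mol above the separated molecules, in electronic energy at ωB97X-D/def2-TZVP//B3LYP-D3(BJ)/def2-SVP in the gas phase. For the whole step it comes to a -47.0 kcal/mol reaction energy between the separate, relaxed molecules of the two sides, in electronic energy at ωB97X-D/def2-TZVP//B3LYP-D3(BJ)/def2-SVP in the gas phase. What shift belongs to this final single point? In electronic energy in the gas phase, the change from B3LYP-D3(BJ)/def2-SVP to ωB97X-D/def2-TZVP//B3LYP-D3(BJ)/def2-SVP raises the barrier, counted from the separated molecules, by 9.0 kcal/mol.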